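Two five-membered rings differ in one group: `COC(=O)c1ccc([C:6]2=[C:3](Cl)[C:5](=O)[C:4](=[O:7])[N:8]2C)cc1` and `C[N:8]1[C:4](=[O:7])[C:5](=[O:10])[C:3](Cl)=[C:6]1C[Si](C)(C)C`. In each, N8 carries a methyl group, C3 carries chlorine, and C4 and C5 are carbonyl carbons. C6 carries the varied group, 4-(methoxycarbonyl)phenyl in one member and (trimethylsilyl)methyl in the other. For the 4-(methoxycarbonyl)phenyl member the step is drawn as `COC(=O)c1ccc([C:6]2=[C:3](Cl)[C:5](=O)[C:4](=[O:7])[N:8]2C)cc1>>COC(=O)c1ccc(/[C:6]([C:3](Cl)=[C:5]=O)=[N:8]\C)cc1.[C-:4]#[O+:7]`. In both members N8-C4 and C4-C5 break, and C4 leaves with O7 as carbon monoxide. The varied group therefore sits directly on a reacting atom: N8-C6 rises to a double bond and C3-C6 drops to a single bond, while C5-C3 rises to a double bond in the ketene end and C4-O7 rises to a triple bond in the carbon monoxide.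

The forecaster expected the (trimethylsilyl)methyl group to be a spectator of the bond breaking. It reasoned that the aryl ring would conjugate with the ring double bond in the reactant. It also reasoned that in the transition state this ring should delocalise better over the longer array of imine and forming ketene. The ester would weaken the ring as a donor and would leave this conjugation in place. The forecaster expected the 4-(methoxycarbonyl)phenyl member to have the lower barrier. It judged the gap to be limited because the same group would also stabilise the reactant.

What follows is electronic energy at ωB97M-V/def2-TZVP on geometries from B3LYP-D3(BJ)/def2-SVP in the gas phase wherever nothing else is named, with each barrier counted from the reactant at its lowest located minimum. The blind forecast that the 4-(methoxycarbonyl)phenyl member would have the lower barrier holds: the barrier in electronic energy above the reactant at its lowest located minimum at ωB97M-V/def2-TZVP//B3LYP-D3(BJ)/def2-SVP in the gas phase for the 4-(methoxycarbonyl)phenyl member, 47.4 kcal/mol, is lower than that for the (trimethylsilyl)methyl member, 49.4 kcal/mol. On the size of the gap, the blind forecast of 1.5 kcal/mol for the gap by which the 4-(methoxycarbonyl)phenyl member would lie below the other, both barriers taken in electronic energy above the reactant at its lowest located minimum at ωB97M-V/def2-TZVP//B3LYP-D3(BJ)/def2-SVP in the gas phase, came out 0.5 kcal/mol too small, which counts as a hit. In the calculation, the barrier in electronic energy above the reactant at its lowest located minimum at ωB97M-V/def2-TZVP//B3LYP-D3(BJ)/def2-SVP in the gas phase of the (trimethylsilyl)methyl member lies 2.0 kcal/mol above that of the 4-(methoxycarbonyl)phenyl member.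

The transition states come next, and with them a convention: the bond orders are of Wiberg's kind, in the IAO basis and the charges are IAO charges, at B3LYP-D3(BJ)/def2-SVP. N8 links C6 to C4, and N8-C4 is the bond to ask about now. The two members are about the same in the share of its change in bond order that N8-C4 has made and the charge on C5, all at the transition state. The other bond at C4 is C4-C5. C4-C5 has covered 76% of the way to its product bond order at the transition state of the 4-(methoxycarbonyl)phenyl member, and C4-C5 has covered 81% of the way to its product bond order at the transition state of the (trimethylsilyl)methyl member. The transition state is late in both members.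

The two ends of N8-C4 also carry charges. The saddle points show a charge of -0.24 e on N8 at the transition state of the 4-(methoxycarbonyl)phenyl member and a charge of -0.26 e on N8 at the transition state of the (trimethylsilyl)methyl member. At the other end of that bond, the charge on C4 at the transition state of the (trimethylsilyl)methyl member, 0.15 e, is more negative than that at the transition state of the 4-(methoxycarbonyl)phenyl member, 0.18 e.

The step ends at `C/N=C(/C(Cl)=C=O)c1ccc(C(=O)OC)cc1` and `C/N=C(\C[Si](C)(C)C)C(Cl)=C=O`, each beside `[C-]#[O+]`. The reaction energy in electronic energy between the separate, relaxed molecules of the two sides at ωB97M-V/def2-TZVP//B3LYP-D3(BJ)/def2-SVP in the gas phase for the 4-(methoxycarbonyl)phenyl member, 36.0 kcal/mol, is lower than that for the (trimethylsilyl)methyl member, 38.7 kcal/mol. Turning to the level used for the geometries, the barrier in electronic energy above the reactant at its lowest located minimum at B3LYP-D3(BJ)/def2-SVP in the gas phase for the (trimethylsilyl)methyl member, 51.7 kcal/mol, is higher than that for the 4-(methoxycarbonyl)phenyl member, 50.4 kcal/mol.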